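`[H]/N=C(/C)[N@@H+:2]([O-:8])[CH2:6]O` is the starting structure of the first reaction, and `[H]/[N:9]=[C:5](\N)[C:3]1(C)N[CH:10]1[CH2:7]N` is the starting structure of the second reaction.

Take the opening structure from its left end. A carbon bears a methyl group and has a double bond to a nitrogen that carries a hydrogen. The same carbon has a single bond to N2, and N2 is the atom to watch. N2 has four bonds: to that carbon, to a hydrogen, to the oxygen O8 and to the methylene carbon C6. It bears a positive formal charge, and O8, bonded to N2 alone, bears a negative one. C6 carries a hydroxyl group, whose oxygen takes part in no bond that changes.

The other structure is built around a three-membered ring of C3, C10 and a nitrogen that carries a hydrogen. C3 is a ring carbon with two substituents, a methyl group and C5. C5 has a double bond to N9, which carries a hydrogen, and a single bond to an amino group. C10, the other ring carbon, bears one hydrogen and the side-chain carbon C7. C7 bears an amino group and two hydrogens, and one of these two is H7. No atom in this drawing has a formal charge.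

The first reaction ends in `[H]/N=C(/C)[NH:2][O:8][CH2:6]O`. Here C6 has moved: C6-N2 breaks and C6-O8 forms. N2 and O8 stay bonded to each other, so O8 now stands between N2 and C6 in an open chain. N2 ends with three bonds, to the carbon at the left, to its hydrogen and to O8, and the formal charges are gone. The hydroxyl group stays on C6, and the methyl group and the double bond to nitrogen at the left end stay as drawn. What is new at the end is an oxygen with a carbon on one side and a nitrogen on the other, in place of a charged nitrogen and oxygen pair.

The second reaction ends in `C[C:3](N/[CH:10]=[CH:7]/N)=[C:5](N)[NH2:9]`. Six bonds change in this drawing. C3-C10 breaks, and the three-membered ring is open. The former ring nitrogen stays bonded to both C3 and C10 and now links them in a chain. C7-H7 breaks and N9-H7 forms, so H7 ends on N9. C10-C7 rises to a double bond, C5-C3 rises to a double bond, and C5-N9 drops to a single bond. N9 is now an amino group, and C5 carries two of these. C3 keeps its methyl group. The reacting atoms H7, C7, C10, C3, C5 and N9 form a ring of six atoms at the transition state. The product has no ring at all, and it has two carbon-carbon double bonds that the start did not have.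

Each starting drawing has a carbon with a double bond to a nitrogen that bears a hydrogen, and each has a methyl group. In the first reaction that double bond stays as drawn; in the second reaction it is a bond that becomes single. Oxygen and formal charges appear in the first drawing alone, a ring in the second alone. Two bonds change in the first reaction and six in the second. Read across the two drawings, in the second reaction a hydrogen is among the atoms whose bonds form or break, in the first reaction none is; both start from one molecule and end as one; the two are paired because their electronic barriers lie within 5.0 kcal/mol, their heavy atoms within three, they share no molecule and are not of one class.

In the starting drawing with O8, hydrogens sit on the left nitrogen, the methyl group, N2, C6 and the hydroxyl oxygen. In the starting drawing with the ring, they sit on the methyl group, on every nitrogen, on C10 and on C7.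

All barriers here stand at ωB97M-V/def2-TZVP on geometries from B3LYP-D3(BJ)/def2-SVP in the gas phase; each barrier is counted from the minimum at the reactant end of the path. A frequency calculation at B3LYP-D3(BJ)/def2-SVP gives the zero-point and thermal terms; the temperature is 298.15 K.

For the first reaction, in kcal/mol: 50.3 in electronic energy, 47.9 with zero-point energy, 48.4 as an enthalpy, 46.8 as a free energy (harmonic, 1 atm), 47.2 as a free energy (low modes after Grimme, 1 M).

The barrier of the second reaction, kind by kind, in kcal/mol: 46.0 (electronic energy), 41.2 (with zero-point energy), 41.3 (enthalpy), 41.1 (free energy, harmonic, 1 atm), 40.9 (free energy, low modes after Grimme, 1 M).

Moving the standard state from 1 atm to 1 M leaves both free-energy barriers as they are: in each reaction one species goes in and one saddle point comes out. What is left of the last step once the standard state is set aside, +0.4 in the first reaction and -0.2 kcal/mol in the second, is the low modes' treatment after Grimme.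

In electronic energy the first reaction's barrier is the higher by 4.3 kcal/mol, in free energy (low modes after Grimme, 1 M) by 6.3 kcal/mol: the gap has grown by 2.0 kcal/mol. Step by step, the first reaction's barrier less the second's changes by +2.4 with zero-point energy, by +0.4 on the way to enthalpy, by -1.4 on the way to free energy and by +0.6 kcal/mol in the last step; a plus raises the first reaction's barrier against the second's. Of the four steps zero-point energy moves the gap most; in 74 of every 100 pairs of this kind (a hydrogen at the changing bonds in one reaction alone; both from one molecule to one) chosen as this one is, computed alike, in which one step leads at all, the same step leads; what zero-point energy gives, the step to free energy takes back in part. Zero-point energy shifts the second reaction's barrier by -4.8 and the first reaction's by -2.4 kcal/mol; the lower of the two steps is the second reaction's.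

In the second reaction's drawing, C7-H7 sits on the carbon outside the three-membered ring, the one that bears an amino group and is bonded to C10. Before anything changes the first reaction has eight bonds to hydrogen as drawn, the second twelve. The first reaction has eight modes above 2,500 cm-1 in the reactant and eight at the saddle point; the second has twelve and eleven; in both the first count equals the number of bonds to hydrogen atoms; C7-H7, the one bond to hydrogen that breaks in the second reaction, stands beside one such mode that is missing at its saddle point; the first reaction has no bond to hydrogen that breaks and keeps every such mode. The modes above 2,500 cm-1 move the first reaction's barrier by +1.3 and the second's by -4.3 kcal/mol: the second reaction's part is the lower; all other modes together move the first's by -3.7 and the second's by -0.5 kcal/mol.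

As in 79 of 100 pairs of this kind, the reaction with a hydrogen among the atoms whose bonds form or break has the lower zero-point step; this share is counted over all pairs of the kind, and asks only which zero-point step is the lower. In the second reaction one stretch of a bond to hydrogen, a mode above 2,500 cm-1, is there in the reactant and not at the saddle point: that of the bond that breaks; its zero-point energy comes off the barrier; all other modes together close again 3.2 kcal/mol of the gap of 5.6 kcal/mol that the modes above 2,500 cm-1 put between the two zero-point steps.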